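I begin with what the forecaster could see: the two drawn structures, the list of changing bonds, the level and the medium. It saw no number of the calculation. I put myself in the same seat and read the drawings.

The reactant is `[H]/N=[C:7](\C)[C:1](=O)[CH:8]=[CH2:3]`. The product is `[H]/N=[C:7](\C)[CH2:3][CH:8]=[C:1]=O`. C7 is the imine carbon and it bears a methyl group. In the reactant it is bonded to the carbonyl carbon C1. In the product it is bonded to C3, which was the vinyl terminus and is now a methylene. Between the two pictures C1-C7 breaks. C7-C3 forms. C1-C8 rises to a double bond, which turns the carbonyl into a ketene. C8-C3 drops to a single bond. The reacting atoms C7, C1, C8 and C3 form a ring of four atoms at the transition state. That much I commit to.

Now the forecaster's reasoning. The forecaster reasoned that the reactant shares its pi electrons over imine, carbonyl and vinyl group. It reasoned that the product gives this up and gains a ketene, so the step should cost energy. The forecaster argued that a shift of a carbon group over three carbons would have no easy way in one step. It thought that the imine group on C7 and the carbonyl oxygen could take up some of the character building at the saddle point. The forecaster concluded that this help should bring the barrier below that of a plain alkyl shift, but that the step would be no mild one. The forecaster inferred that a product lying above the reactant should give a late transition state. It expected the forming bond to be the shorter of the two there.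

I turn to the calculation, geometry ahead of energy. The saddle point shows 2.21 Å for C7-C3 and 2.07 Å for C1-C7 at the transition state. For anything beyond lengths I need a definition: by bond order is meant the Wiberg bond order in the IAO basis, by charge the IAO charge, at B3LYP-D3(BJ)/def2-SVP on the data set's geometries. The calculation gives a bond order of 0.40 for C7-C3 at the transition state and a bond order of 0.38 for C1-C7. On the two bonds of the carbon chain it gives a bond order of 1.45 for C1-C8 and a bond order of 1.33 for C8-C3. On how far each changing bond has come: C7-C3 stands at 40% of its change in bond order, and C1-C7 stands at 60% of its change in bond order. As one figure for both: on average the two forming and breaking bonds stand at 50% of their change in bond order. The calculation also gives a synchronicity of 0.80 at the transition state.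

Next I need energies, and a convention for them: the level is B3LYP-D3/TZVP in the gas phase and the energies are given in electronic energy, unless something else is named; a barrier is counted from the reactant as the data set optimised it on its own. Bond orders and charges are ours, at B3LYP-D3(BJ)/def2-SVP on the geometries of the RGD1 data set; the energies are that set's own, at B3LYP-D3/TZVP; the set assigned the saddle point to this reaction with a trained classifier, and it reports no path followed from it at a DFT level. The calculation gives an 81.3 kcal/mol barrier in electronic energy at B3LYP-D3/TZVP in the gas phase (above the reactant as the data set optimised it on its own). For the balance of the two sides it gives a reaction energy of 3.6 kcal/mol in electronic energy at B3LYP-D3/TZVP in the gas phase (between the molecules of the two sides, each as the data set optimised it on its own). For the back reaction it gives a reverse barrier in electronic energy at B3LYP-D3/TZVP in the gas phase (above the product as the data set optimised it on its own) that comes to 77.6 kcal/mol.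

Now I go item by item. On the forming bond: the blind forecast of 2.05 Å for C7-C3 at the transition state was 0.16 Å too short. On the breaking bond: the forecast of 2.15 Å for C1-C7 was 0.08 Å too long, which counts as a hit. On the position of the saddle point: the blind forecast that the transition state would be late does not hold: the saddle point is central. On the barrier: the blind forecast of 46.0 kcal/mol for the barrier in electronic energy at B3LYP-D3/TZVP in the gas phase (above the reactant as the data set optimised it on its own) was 35.3 kcal/mol too low.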